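What can be read off the drawings before anything is computed? In `C/[C:5](=[CH:4]/[CH:7]=[N:3]/c1ccoc1)[O:6][SiH:1](C)C` and `CC/[N:3]=[CH:7]/[CH:4]=[C:5](/C)[O:6][SiH:1](C)C` the silicon sits on O6, and a chain of three carbons, C5, C4 and C7, leads from that oxygen to the imine nitrogen N3. On N3 one molecule carries a 3-furyl ring and the other an ethyl group, and nothing else differs. The products are `C[C:5](=[O:6])/[CH:4]=[CH:7]\[N:3](c1ccoc1)[SiH:1](C)C` and `CC[N:3](/[CH:7]=[CH:4]\[C:5](C)=[O:6])[SiH:1](C)C`. N3-Si1 forms and O6-Si1 breaks, C5-O6 and C7-C4 rise to double bonds, and N3-C7 and C4-C5 drop to single bonds. The changed group stands directly on N3, an atom that gains a bond.

Can a group in that position alter the barrier, and in which direction? A forecaster saw only the structures. The forecaster reasoned that the decisive thing would be how nucleophilic N3 was as it reached for silicon. It reasoned that an ethyl group would push electron density onto N3 and leave a willing donor. It argued that a 3-furyl ring would draw electron density away from N3, and that conjugation with the imine would lower the reactant energy. It concluded that the ethyl member would have the lower barrier, and it guessed a size for the gap.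

Any energy needs its terms stated: energies are given in electronic energy at ωB97M-V/def2-TZVP//B3LYP-D3(BJ)/def2-SVP in the gas phase, unless something else is named, and a barrier is counted from the reactant at its lowest located minimum. The order of the two members: the blind forecast that the ethyl member would have the lower barrier holds: the barrier in electronic energy above the reactant at its lowest located minimum at ωB97M-V/def2-TZVP//B3LYP-D3(BJ)/def2-SVP in the gas phase for the 3-furyl member, 4.9 kcal/mol, is higher than that for the ethyl member, 2.5 kcal/mol. The blind forecast of 3.0 kcal/mol for the gap by which the ethyl member would lie below the other, both barriers taken in electronic energy above the reactant at its lowest located minimum at ωB97M-V/def2-TZVP//B3LYP-D3(BJ)/def2-SVP in the gas phase, came out 0.6 kcal/mol too large, which counts as a hit.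

A sceptic wants the difference stated once on its own. In the calculation, the barrier in electronic energy above the reactant at its lowest located minimum at ωB97M-V/def2-TZVP//B3LYP-D3(BJ)/def2-SVP in the gas phase of the 3-furyl member lies 2.4 kcal/mol above that of the ethyl member.

A barrier alone leaves open what happens at silicon, so how far has each bond come? The bond orders are of Wiberg's kind, in the IAO basis, at B3LYP-D3(BJ)/def2-SVP. The place to begin is N3, the atom with the changed group, which means asking about N3-Si1 and then O6-Si1. At the transition state of the 3-furyl member, O6-Si1 is less advanced than N3-Si1. Turning to the other member, at the transition state of the ethyl member, N3-Si1 is further along than O6-Si1. Do the two members differ in the extent of these changes? The two members are about the same in the mean share of their change in bond order that the two forming and breaking bonds have made, the share of its change in bond order that N3-Si1 has made, the share of its change in bond order that O6-Si1 has made and the synchronicity, all at the transition state. Where on the path does each saddle point stand? The transition state is central in both members.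

Where does the step end? The reaction energy in electronic energy between the separate, relaxed molecules of the two sides at ωB97M-V/def2-TZVP//B3LYP-D3(BJ)/def2-SVP in the gas phase for the 3-furyl member, 0.8 kcal/mol, is higher than that for the ethyl member, -1.4 kcal/mol.

One more question remains: how far does all this hang on the level of theory? The barrier in electronic energy above the reactant at its lowest located minimum at B3LYP-D3(BJ)/def2-SVP in the gas phase for the ethyl member, 2.4 kcal/mol, is lower than that for the 3-furyl member, 5.1 kcal/mol.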